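`O=[N+]([O-])[c:4]1nc[cH:9][n:7][n:8]1.CC(C)(C)C[C:3]#[CH:1]`

As drawn, a nitro group stands on C4 of the triazine `O=[N+]([O-])[c:4]1nc[cH:9][n:7][n:8]1`, and C4 is bonded to N8 and to an unlabelled ring nitrogen. C3 of the alkyne `CC(C)(C)C[C:3]#[CH:1]` carries a methylene group that bears a tert-butyl group, while C1, its partner in the triple bond, carries one hydrogen. The whole step is drawn as `O=[N+]([O-])[c:4]1nc[cH:9][n:7][n:8]1.CC(C)(C)C[C:3]#[CH:1]>>CC(C)(C)C[c:3]1[cH:9]cn[c:4]([N+](=O)[O-])[cH:1]1.[N:7]#[N:8]`.

The step drawn here, read from left to right, is a Diels-Alder reaction of a triazine or pyridazine with an alkyne in which dinitrogen leaves in the same kinetic step. From the saddle point the path followed at this level leads down to the aromatic ring and dinitrogen and passes the bicyclic adduct's geometry without stopping at a minimum.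

The triazine is a six-membered ring of three nitrogens and three carbons, with N7 and N8 adjacent; N7 is bonded to C9, which bears a hydrogen. Two molecules stand on the product side. One is the pyridine `CC(C)(C)C[c:3]1[cH:9]cn[c:4]([N+](=O)[O-])[cH:1]1`, a six-membered ring with a single nitrogen, the atom left unlabelled in the triazine. The other is dinitrogen `[N:7]#[N:8]`, made up of N7 and N8 and drawn with a triple bond. Two bonds are new on the product side, C4-C1 and C9-C3, and each joins a carbon of the triazine to a carbon of the alkyne. The nitro-bearing C4 is bonded to the hydrogen-bearing end of the alkyne, and C9 to the substituted end. Two bonds of the triazine are gone, C4-N8 and N7-C9. In the pyridine, C1 stands between C4 and C3, and C3 stands between C1 and C9.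

The two levels differ in how the energy is computed, not in the structures: the geometries are those of B3LYP-D3(BJ)/def2-SVP; electronic energies in the gas phase are used throughout; a reaction energy is the difference between the separate, relaxed molecules of the two sides. The reaction energy of this step is -106.8 kcal/mol at B3LYP-D3(BJ)/def2-SVP, -108.2 kcal/mol at ωB97M-V/def2-TZVP, a shift of -1.4 kcal/mol. Within the class, over 296 counted steps, the median shift is -1.8 kcal/mol and eight of ten fall between -2.9 kcal/mol and -1.0 kcal/mol; this step is among those counted and lies inside that span. For a further step of this class, the class's rule gives that step's reaction energy at ωB97M-V/def2-TZVP as the one at B3LYP-D3(BJ)/def2-SVP less 1.8 kcal/mol; 1.1 kcal/mol is the margin (how far that span reaches from its median); it is the shift's spread that the margin measures: how near either level comes to the true value is another matter; in this class the margin exceeds half of the median shift (1.1 kcal/mol against 1.8 kcal/mol): eight of ten counted steps shift the same way, by anything from -2.9 kcal/mol to -1.0 kcal/mol, so the rule gives the direction rather than the size. This step by the rule: -106.8 kcal/mol less 1.8 kcal/mol comes to -108.6 kcal/mol; the calculation at ωB97M-V/def2-TZVP has -108.2 kcal/mol, a gap of 0.4 kcal/mol, inside the margin; taken over unchanged, the value at B3LYP-D3(BJ)/def2-SVP would lie 1.4 kcal/mol from the one at ωB97M-V/def2-TZVP.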